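Before any bond has started to change, the reactant end of the path holds one neutral molecule, a ketone with a boron atom on the carbon next to its carbonyl group. The reaction as drawn is `C[B:1](C)[CH2:5][C:9](c1c(F)c(F)c(F)c(F)c1F)=[O:8]>>C[B:1](C)[O:8][C:9](c1c(F)c(F)c(F)c(F)c1F)=[CH2:5]`. As drawn, from left to right, this step is a 1,3-shift of boron from carbon to oxygen in an alpha-boryl ketone.

In the reactant, B1 carries two methyl groups and has C5 as its third neighbour. C5 is a methylene carbon with two hydrogen atoms, and it links B1 to the carbonyl carbon C9. C9 is double-bonded to O8 and carries the pentafluorophenyl group as its third substituent. O8 is bonded to C9 alone. The four atoms B1, C5, C9 and O8 form an open chain, with boron at one end and oxygen at the other. The ring of the pentafluorophenyl group has a fluorine atom on each of the five carbons that are not attached to the ketone, and both positions flanking the point of attachment bear fluorine.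

Four bonds change in this step. B1-O8 forms. B1-C5 breaks. C5-C9 rises to a double bond, and C9-O8 drops to a single bond. The boron atom passes from C5 to O8, and the carbon-oxygen double bond of the ketone gives way to a carbon-carbon double bond.

The product at the other end of the path is an isomer of the reactant, with the same atoms in a new connection. B1 keeps both methyl groups and has O8 as its third neighbour. O8 stands between B1 and C9. C5 is now a terminal methylene group, with its two hydrogen atoms, joined to C9 by the double bond. C9 carries the pentafluorophenyl group, and its other two neighbours are O8 and C5. The bonds to the two methyl groups, to the two hydrogen atoms on C5 and to the pentafluorophenyl group stand as drawn on both sides. Each side of the reaction shows B1 with three neighbours and no formal charge on any atom.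

Counted from the minimum at the reactant end of the path, the energies are electronic, at B3LYP-D3(BJ)/def2-SVP in the gas phase; how far a bond has come is measured by the share made of its change in Wiberg bond order from end to end of the path. The barrier comes to 11.2 kcal/mol, the reaction energy to -19.1 kcal/mol. The saddle point in numbers: B1-O8 1.57 Å (bond order 0.71) and B1-C5 1.88 Å (bond order 0.55). At the saddle point the two forming and breaking bonds have come 52% of their way on the mean; its class, 32 steps computed alike, has a median of 52%, with eight of ten from 50% to 54%: this step lies inside that span. Cut in two at their median reaction energy, -14.0 kcal/mol, these steps stand so: the more downhill half has its saddle points at a median of 51%, the other half at 52%: within a point of each other: in this class the two halves do not part; this step is of the more downhill half. Three classes computed alike, in the order of their median reaction energies, each with that median and with the median of how far the bonds have come at its saddle points: a Diels-Alder reaction with an alkyne as the dienophile, 78 steps: -54.9 kcal/mol, 29%; this step's class, 32 steps: -14.0 kcal/mol, 52%; an azide-tetrazole ring closure, 383 steps: +0.9 kcal/mol, 36%. A next step of this step's class has 2 points to allow for around the class's median: eight of ten or more of its steps keep within that. At the more reliable ωB97M-V/def2-TZVP the median reaction energy for the azide-tetrazole ring closure would be about -5 kcal/mol in place of +0.9 kcal/mol, so over half of the steps counted for it are downhill, not uphill.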